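Let us start with what stands on the board. The reactant `C1COC([C:5]([O:9][CH2:8][CH:1]=[CH2:4])=[CH2:7])O1` carries an oxygen, O9, between two unsaturated arms. On one side O9 is bonded to C5, which is doubly bonded to the methylene end C7 and also bears a dioxolane ring, a ring of five atoms with two oxygens. On the other side O9 is bonded to the methylene C8, which leads on to C1 and its terminal methylene C4. The product `C1COC([C:5](=[O:9])[CH2:7][CH2:4][CH:1]=[CH2:8])O1` keeps the dioxolane ring on C5 untouched.

We read the changes off the two drawings. C7-C4 forms, and O9-C8 breaks. C5-O9 rises to a double bond, so C5 ends as a ketone carbon next to the dioxolane ring. C8-C1 rises to a double bond, while C7-C5 drops to a single bond and C1-C4 drops to a single bond. The six atoms C7, C5, O9, C8, C1 and C4 are all that takes part, and at the saddle point the reacting atoms form a ring of six atoms, a chair.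

Now we need energies, and we need a convention for them: energies are given in electronic energy at B3LYP-D3(BJ)/def2-SVP in the gas phase, unless something else is named, and a barrier is counted from the reactant at its lowest located minimum. The saddle point and the minima on both sides were optimised there, and every other level is a single point on those geometries.

How high is the barrier at the geometry's own level? The calculation gives a barrier of 24.3 kcal/mol in electronic energy above the reactant at its lowest located minimum at B3LYP-D3(BJ)/def2-SVP in the gas phase. What does each of the other levels make of the same step? We take them by name, one after another. Next on our board is a barrier of 26.3 kcal/mol in electronic energy above the reactant at its lowest located minimum at B3LYP/6-31G(d)//B3LYP-D3(BJ)/def2-SVP in the gas phase. Then we write down a barrier of 30.4 kcal/mol in electronic energy above the reactant at its lowest located minimum at M06-2X/6-311+G(d,p)//B3LYP-D3(BJ)/def2-SVP in the gas phase. Beside it comes a barrier of 31.3 kcal/mol in electronic energy above the reactant at its lowest located minimum at M06-2X/def2-TZVP//B3LYP-D3(BJ)/def2-SVP in the gas phase. The remaining entry is a barrier of 29.7 kcal/mol in electronic energy above the reactant at its lowest located minimum at ωB97X-D/6-311+G(d,p)//B3LYP-D3(BJ)/def2-SVP in the gas phase.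

And what lies on the product side? At the geometry's own level we find a reaction energy in electronic energy between the separate, relaxed molecules of the two sides at B3LYP-D3(BJ)/def2-SVP in the gas phase that comes to -19.0 kcal/mol. In the same order of levels as above, we have a reaction energy in electronic energy between the separate, relaxed molecules of the two sides at B3LYP/6-31G(d)//B3LYP-D3(BJ)/def2-SVP in the gas phase that comes to -19.2 kcal/mol. We then note a reaction energy in electronic energy between the separate, relaxed molecules of the two sides at M06-2X/6-311+G(d,p)//B3LYP-D3(BJ)/def2-SVP in the gas phase that comes to -17.9 kcal/mol. Its neighbour is a reaction energy in electronic energy between the separate, relaxed molecules of the two sides at M06-2X/def2-TZVP//B3LYP-D3(BJ)/def2-SVP in the gas phase that comes to -16.8 kcal/mol. The row closes with a reaction energy in electronic energy between the separate, relaxed molecules of the two sides at ωB97X-D/6-311+G(d,p)//B3LYP-D3(BJ)/def2-SVP in the gas phase that comes to -21.1 kcal/mol.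

How far does each barrier stand from that of the geometry's own level? Going from B3LYP-D3(BJ)/def2-SVP to B3LYP/6-31G(d)//B3LYP-D3(BJ)/def2-SVP, in electronic energy in the gas phase, raises the barrier, counted from the reactant at its lowest located minimum, by 2.0 kcal/mol. Going from B3LYP-D3(BJ)/def2-SVP to M06-2X/6-311+G(d,p)//B3LYP-D3(BJ)/def2-SVP, in electronic energy in the gas phase, raises the barrier, counted from the reactant at its lowest located minimum, by 6.1 kcal/mol. Going from B3LYP-D3(BJ)/def2-SVP to M06-2X/def2-TZVP//B3LYP-D3(BJ)/def2-SVP, in electronic energy in the gas phase, raises the barrier, counted from the reactant at its lowest located minimum, by 7.0 kcal/mol. Going from B3LYP-D3(BJ)/def2-SVP to ωB97X-D/6-311+G(d,p)//B3LYP-D3(BJ)/def2-SVP, in electronic energy in the gas phase, raises the barrier, counted from the reactant at its lowest located minimum, by 5.4 kcal/mol.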